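Notes to self on this step, `[H]/N=C(\C)[C:8](=[O:1])[C:5](C)([OH:4])[CH3:3]>>[H]/N=C(\C)[C:8]([OH:1])([CH3:3])[C:5](C)=[O:4]`. What sits where in the reactant `[H]/N=C(\C)[C:8](=[O:1])[C:5](C)([CH3:3])[OH:4]`: C8 is a ketone carbon, double-bonded to O1 and carrying the imine carbon on its other side. Its neighbour C5 is a tertiary alcohol carbon, holding the hydroxyl group O4-H4 and two methyl groups, one of which is C3. In the product `[H]/N=C(\C)[C:8]([CH3:3])([OH:1])[C:5](C)=[O:4]` the roles are swapped. C8 now carries a hydroxyl group and the methyl C3, and C5 is the ketone carbon.

Bond bookkeeping from the drawings. C5-C3 breaks and C3-C8 forms, so a methyl group changes from one carbon to the neighbouring one. O4-H4 breaks and O1-H4 forms, so the hydroxyl hydrogen changes oxygens. C5-O4 rises to a double bond, and C8-O1 drops to a single bond. The reacting atoms make a ring of six at the saddle point.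

What would one guess with only the drawings in hand? The forecaster pictured the methyl bridging the two carbons while the hydrogen bridges the two oxygens. The forecaster reasoned that a methyl shift with no cation to help should be costly, since the alkyl group would sit in a three-centre bond with scant stabilisation. It thought the hydrogen transfer would relieve part of the charge building on O1, but that the hydrogen would have to sit in an awkward geometry. It expected the imine group to help C8 accept the methyl, and it expected the methyl groups on C5 to support the developing carbonyl there. On geometry, the forecaster expected the breaking carbon-carbon bond to be clearly stretched from a normal single bond and the hydrogen to remain close to O4. The forecaster argued that a carbon-carbon bond stretched that much should have given up the bulk of its bond order, whereas the stretched oxygen-hydrogen bond would keep a good share of its own. The carbon migration was therefore expected to be the further advanced of the two breaking bonds.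

Now the geometry of the saddle point. The calculation gives C3-C8 at 1.91 Å and O1-H4 at 1.64 Å and C5-C3 at 2.12 Å and O4-H4 at 1.03 Å at the transition state. For the breaking carbon-carbon bond, the forecast of 2.05 Å for C5-C3 came out 0.07 Å too short, which counts as a hit. For the hydroxyl bond, the forecast of 1.18 Å for O4-H4 came out 0.15 Å too long, which counts as a hit.

How far has each bond come? A word on definitions: the bond orders are of Wiberg's kind, in the IAO basis and the charges are IAO charges, at B3LYP-D3(BJ)/def2-SVP on the data set's geometries. For the methyl shift, C5-C3 stands at 67% of its change in bond order at the transition state, and C3-C8 stands at 49% of its change in bond order. For the hydrogen, O4-H4 stands at 21% of its change in bond order, and O1-H4 stands at 19% of its change in bond order. On which breaking bond is further along: the blind forecast that C5-C3 would be further along than O4-H4 at the transition state holds: at the transition state, O4-H4 is less advanced than C5-C3. The two carbon-oxygen bonds sit between single and double, with a C5-O4 bond order of 1.29 at the transition state and a C8-O1 bond order of 1.36. Where is the charge on the two oxygens? The calculation gives a charge of -0.61 e on O1 and a charge of -0.42 e on O4. For the whole picture, on average the four forming and breaking bonds stand at 39% of their change in bond order, and this is an early transition state.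

Finally the energies. Convention for these notes: the level is B3LYP-D3/TZVP in the gas phase and the energies are given in electronic energy, unless something else is named; a barrier is counted from the reactant as the data set optimised it on its own. The energies are the RGD1 data set's own, at B3LYP-D3/TZVP; the set assigned the saddle point to this reaction with a trained classifier and reports no path followed from it at a DFT level; bond orders and charges are ours, at B3LYP-D3(BJ)/def2-SVP on the data set's geometries. The calculation gives a barrier of 43.0 kcal/mol in electronic energy at B3LYP-D3/TZVP in the gas phase (above the reactant as the data set optimised it on its own). On the height of the climb: the blind forecast of 42.0 kcal/mol for the barrier in electronic energy at B3LYP-D3/TZVP in the gas phase (above the reactant as the data set optimised it on its own) came out 1.0 kcal/mol too low, which counts as a hit. Comparing the two sides, the calculation gives a reaction energy of -4.2 kcal/mol in electronic energy at B3LYP-D3/TZVP in the gas phase (between the molecules of the two sides, each as the data set optimised it on its own). For the way back the calculation gives a 47.2 kcal/mol reverse barrier in electronic energy at B3LYP-D3/TZVP in the gas phase (above the product as the data set optimised it on its own).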